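`CS[C:11]1=[CH:5][C@@:1]2(F)[C:10](=O)[O:2][C@@H:3]1[CH:8]=[CH:6]2>>O=[C:10]=[O:2].CS[c:11]1[cH:3][cH:8][cH:6][c:1](F)[cH:5]1`

`O=[C:10]1[O:2][C@@H:3]2[CH:8]=[CH:6][C@@:1]1(F)[CH:5]=[CH:11]2>>O=[C:10]=[O:2].F[c:1]1[cH:6][cH:8][cH:3][cH:11][cH:5]1`

As drawn, from left to right, either reaction is a retro-Diels-Alder loss of carbon dioxide from the bicyclic adduct of a 2-pyrone and an alkyne.

The methylthio member and the hydrogen member share one skeleton: a bicyclic lactone whose carbocycle has six ring atoms. Its bridgeheads are C1, which carries fluorine, and C3, which carries hydrogen. Three bridges of two atoms each join them: the lactone bridge of C10 and O2, with the carbonyl group at C10; the alkene bridge of C6 and C8; and the alkene bridge of C5 and C11. In both members, the C1-C10 bond and the C3-O2 bond break, and no new bond forms between separate atoms. Carbon dioxide, built from C10, O2 and the carbonyl oxygen, is one product of each member. The one group that is changed sits on C11: a methylthio group, attached through sulfur, in the methylthio member and a hydrogen atom in the hydrogen member. C11 belongs to neither breaking bond. It is bonded to C3, so the group stands next to a reacting atom, and C5 lies between C11 and C1. The other product of the methylthio member is a benzene ring with fluorine on C1 and the methylthio group on C11; that of the hydrogen member is fluorobenzene.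

Gaps of 1.0 kcal/mol or less are left uncalled; the kind of energy and the medium stay the same throughout: electronic energy, in the gas phase; the geometries come from B3LYP-D3(BJ)/def2-SVP for both levels; for either member a barrier is the height above the reactant at its lowest located minimum.

At B3LYP-D3(BJ)/def2-SVP the calculation gives 15.7 kcal/mol for the methylthio member and 13.1 kcal/mol for the hydrogen member; between the two lies a gap of 2.6 kcal/mol, the hydrogen member being the lower.

The methylthio member's barrier stands at 14.2 kcal/mol and the hydrogen member's at 11.7 kcal/mol at B3LYP-D3(BJ)/def2-TZVP, a gap of 2.5 kcal/mol with the hydrogen member as the lower.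

The change from B3LYP-D3(BJ)/def2-SVP to B3LYP-D3(BJ)/def2-TZVP moves the methylthio member's barrier by -1.5 kcal/mol and the hydrogen member's by -1.4 kcal/mol; the gap, the hydrogen member's barrier less the methylthio member's, goes from -2.6 kcal/mol to -2.5 kcal/mol: a move of 0.1 kcal/mol.

With 329 pairs of 247 reactions of this class counted, by size, the median move is 1.6 kcal/mol for a barrier and 0.2 kcal/mol for a gap, and eight gaps of ten move by 0.3 kcal/mol or less; where the gap is called at B3LYP-D3(BJ)/def2-SVP, in 129 pairs, the order holds at B3LYP-D3(BJ)/def2-TZVP in 111, turns in none and is too close to call in 18; the class's count takes in this pair too.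

As for a further pair of this class, the gap at B3LYP-D3(BJ)/def2-SVP stands for the gap at B3LYP-D3(BJ)/def2-TZVP, give or take 0.3 kcal/mol in eight cases of ten; a barrier by itself moves by 1.6 kcal/mol in the median, at least twice as far as a gap (0.2 kcal/mol); how true either level is lies outside these numbers.

Worked on this pair: a move of 0.1 kcal/mol, within the allowance of 0.3 kcal/mol; the order of the two holds, with the hydrogen member the lower at B3LYP-D3(BJ)/def2-SVP as at B3LYP-D3(BJ)/def2-TZVP.

How often such an estimate holds was counted on some computed cases of the class; for further cases it may hold less often.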